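The forecaster's first thought on seeing `c12c(c(co1)[CH:3]=[O:1])cccc2.[OH:5][C:10](=O)[C@H]1[N:6](/[CH:7]=[CH:9]/C)CCC1>>C1CC/[N+:6](=[CH:7]\[C@@H:9](C)[C@@H:3]([OH:1])c2c3ccccc3oc2)[C@@H]1[C:10]([O-:5])=O` was that C9 would attack C3 while the carboxylic acid would deliver H5 to O1 in one compact cyclic arrangement. The drawn structures fix the bookkeeping. Two bonds form, C3-C9 and O1-H5, and one breaks, H5-O5. C7-C9 drops to a single bond, N6-C7 turns into a double bond, and O1-C3 becomes single. In the reactants H5 is bonded to O5; in the product O1 bears the former H5, N6 carries a positive charge and O5 a negative one.

The forecaster reasoned that N6 would push electron density through C7 to C9 and make the enamine strongly nucleophilic. The methyl group on C9 was thought to raise the barrier slightly. The heteroaryl ring should be electron-rich and should donate into the formyl group, which should leave C3 less electrophilic than in a simple aldehyde. Loss of that conjugation on addition should cost energy as well. The gas-phase product would carry separated charges with nothing to stabilise them, so the transition state should be fairly late. The forecaster reasoned that the developing alkoxide on O1 would be a much stronger base than the carboxylate. The proton should therefore move in concert with carbon-carbon bond formation and should be shared between O1 and O5. The forecaster expected H5-O5 to be slightly shorter than O1-H5 since the carbon-carbon bond would be incomplete. The forecaster judged that tightening the cyclic arrangement and losing soft modes would add to the electronic cost of the barrier.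

What happens here is an addition of a proline enamine to an aldehyde. The source of both energies and geometries is a neural network potential, OrbMol v2. The measure is gas-phase free energy (1 atm, 298 K, low modes treated after Grimme), from the partners' complex.

How high is the saddle point? The calculation arrives at a barrier that comes to 16.7 kcal/mol. The blind forecast of 14.0 kcal/mol for the barrier lies 2.7 kcal/mol under the calculated value. The step as a whole has a reaction energy that comes to 5.3 kcal/mol between the minima at either end. One arrangement and conformer of the partners was followed, and a lower one is not ruled out.

Now the geometry and the bonding of the saddle point. In what follows, bond orders are of Wiberg's kind, taken from GFN2-xTB. The new carbon-carbon bond appears as C3-C9 measuring 1.93 Å in the transition structure, set against C3-C9 measuring 1.57 Å at the path's end. The computed saddle point shows C3-C9 with a bond order of 0.46 in the transition state. Around this bond the same structure shows C7-C9 with a bond order of 1.33, N6-C7 with a bond order of 1.44 and O1-C3 with a bond order of 1.37. The carboxyl group of the proline unit has O5-C10 with a bond order of 1.27.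

The proton remains. At H5 the computation gives O1-H5 with a bond order of 0.23 and H5-O5 with a bond order of 0.60. At O1, the product has O1-H5 of length 0.99 Å at the product end of the path, and the saddle point has O1-H5 at 1.39 Å in the transition state. The forecast of 1.24 Å for O1-H5 is 0.15 Å shorter than the calculated value. On the side of the acid, the reactant has H5-O5 at 0.98 Å at the reactant end of the path, and the saddle point has an H5-O5 length of 1.07 Å at the saddle. The forecast of 1.20 Å for H5-O5 is 0.13 Å longer than the calculated value. The potential was fitted to ωB97M-V with def2-TZVPD. To agree with DFT on like steps, the energy of the saddle point was lowered by three tenths of a kcal/mol.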